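A forecaster looking at this reaction had the drawn structures, the level and the medium in front of it, along with the bonds that change; it had no number from the calculation, neither an energy nor a length. The drawing on the page is `C1CC1[N+:1](=[CH2:9])[O-:5].FC(F)(F)[CH:3]=[CH2:2]>>FC(F)(F)[C@@H:3]1[O:5][N:1](C2CC2)[CH2:9][CH2:2]1`. The step drawn here, read from left to right, is a 1,3-dipolar cycloaddition of a nitrone to an alkene. Partner A is `[CH2:9]=[N+:1]([O-:5])C1CC1`, which bears N1, O5 and C9, and partner B is `[CH2:2]=[CH:3]C(F)(F)F`, which bears C2 and C3.

Start with what the drawing itself tells. In partner A, C9 is a methylene end doubly bonded to N1, and N1 also carries O5 and a cyclopropyl group. N1 has a formal plus charge and O5 a formal minus charge. In partner B, C3 carries the trifluoromethyl group and C2 is the methylene end of the double bond. Two new bonds have to form, C9-C2 and O5-C3, and a ring of five atoms closes. C9-N1 drops to a single bond, and C2-C3 drops to a single bond as well.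

The forecaster reasoned that the trifluoromethyl group would make the filled orbital of partner A and the empty orbital of partner B the main pair. It expected that empty orbital to have its largest coefficient on C2. It mistook C9 for the more willing end of partner A, though in a nitrone the more nucleophilic end is the oxygen. On that premise the oxygen end was expected to trail, so C9-C2 should be the shorter of the two forming bonds at the transition state. The forecaster judged that the trifluoromethyl group would activate the alkene less than a carbonyl group would. It reasoned that counting from a complex of the partners should give a somewhat larger barrier than counting from separated molecules. The forecaster argued that a step giving off energy should need little bond making before the saddle point. It concluded that the transition state would be early, with both forming bonds still long.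

Now to the calculation. Here the level is ωB97M-V/def2-TZVP//B3LYP-D3(BJ)/def2-SVP in the gas phase, energies are told in electronic energy and a barrier is measured from the complex of the two partners, save where something else is named. The transition state computed for this step is the endo one; the exo one lies lower in energy. Along the path the bonds change in one stage. The whole step comes with a -31.0 kcal/mol reaction energy in electronic energy between the minima at the two ends of the path at ωB97M-V/def2-TZVP//B3LYP-D3(BJ)/def2-SVP in the gas phase.

What does it cost to pull the two partners into their shapes at the transition state, and what comes back once they meet? The 17.5 kcal/mol of electronic energy to distort partner A, the 9.7 kcal/mol of electronic energy to distort partner B and the electronic interaction energy of -19.4 kcal/mol between them add up to the barrier of 7.8 kcal/mol in electronic energy above the separated molecules at B3LYP-D3(BJ)/def2-SVP in the gas phase. Started from the complex of the two partners, the climb comes out as a 10.6 kcal/mol barrier in electronic energy above the complex of the two partners at B3LYP-D3(BJ)/def2-SVP in the gas phase. The depth of the complex is no sharp number here: in a double-zeta basis close partners borrow each other's basis functions, and that lowers both the complex and the transition state by a few kcal/mol against the separated molecules.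

Now the height of the barrier itself. The calculation comes to a 14.8 kcal/mol barrier in electronic energy above the complex of the two partners at ωB97M-V/def2-TZVP//B3LYP-D3(BJ)/def2-SVP in the gas phase. The blind forecast of 14.0 kcal/mol for the barrier in electronic energy above the complex of the two partners at ωB97M-V/def2-TZVP//B3LYP-D3(BJ)/def2-SVP in the gas phase lies 0.8 kcal/mol under the calculated value and counts as a hit.

Next, the geometry of the saddle point. The optimised structure has C9-C2 at 2.13 Å at the transition state. The forecast of 2.15 Å for C9-C2 is 0.02 Å longer than the calculated value and counts as a hit. The other forming bond stands at O5-C3 at 2.15 Å. The forecast of 2.40 Å for O5-C3 is 0.25 Å longer than the calculated value. For comparison, the path ends with C9-C2 at 1.54 Å at the product end of the path and O5-C3 at 1.43 Å.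

One last question concerns the look of the transition state. Bond orders are Wiberg bond orders in the IAO basis, at B3LYP-D3(BJ)/def2-SVP. The bond order of C9-C2 at the transition state, 0.43, is larger than that of O5-C3, 0.32. The two old double bonds stand at a bond order of 1.35 for C9-N1 at the transition state and a bond order of 1.51 for C2-C3. C9-C2 has made 43% of its change in bond order, and O5-C3 has made 33% of its change in bond order. The two forming bonds have made 38% of their change in bond order on average. The blind forecast that the transition state would be early holds: this is an early transition state.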